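`CC(C)[C:5](C)([CH3:7])[S@@:4](C)=[O:8]>>CC(C)[C:5](C)=[CH2:7].C[S:4][OH:8]`

`CC(=O)[C:5](C)([CH3:7])[S@@:4](C)=[O:8]>>CC(=O)[C:5](C)=[CH2:7].C[S:4][OH:8]`

The two reactions shown share their class: either one, taken from left to right as drawn, is a sulfoxide syn elimination.

The isopropyl member and the acetyl member share one reacting core. On the left-hand side of each stands a single molecule, in which S4 carries a methyl group and O8 and is bonded to C5, while C5 carries a further methyl group and the methyl carbon C7, which holds H7. On the right-hand side stand two molecules: an alkene, and a small molecule in which S4 carries a methyl group and a hydroxyl group. The right-hand side has the new bond H7-O8, C7-C5 rises to a double bond, and S4-O8 drops to a single bond; H7-C7 and C5-S4 are lost. The one group changed is the group on C5: isopropyl in the isopropyl member, acetyl in the acetyl member. On each side it sits directly on C5, an atom whose bonds change.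

Only the medium changes; the reaction energies stay electronic and at B3LYP-D3(BJ)/def2-SVP; a reaction energy is, for both members, the difference between the separate, relaxed molecules of the two sides, left-hand side subtracted from right-hand side; which member has the lower, that is the more negative, reaction energy is said only for differences above 1.0 kcal/mol; the four numbers rest on the structures optimised in the gas phase.

For the reaction energy in the gas phase the calculation returns 12.0 kcal/mol for the isopropyl member and 13.6 kcal/mol for the acetyl member; the two differ by 1.6 kcal/mol, with the isopropyl member the lower.

The isopropyl member's reaction energy in a conductor-like polarizable continuum model of toluene amounts to 12.5 kcal/mol, the acetyl member's to 13.0 kcal/mol; the two differ by 0.5 kcal/mol: too close to call.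

The difference, the acetyl member's reaction energy less the isopropyl member's, is what a formal exchange would cost or give: the acetyl member's reaction forwards together with the isopropyl member's backwards.

The step from the gas phase to the conductor-like model of toluene changes the reaction energy of the isopropyl member by +0.5 kcal/mol and that of the acetyl member by -0.6 kcal/mol; with its sign, the difference is +1.6 kcal/mol before and +0.5 kcal/mol after the change, 1.1 kcal/mol apart.

Within the class (80 counted pairs from 76 reactions), a reaction energy shifts by 0.3 kcal/mol in the median, a difference by 0.5 kcal/mol (sizes only); eight in ten differences change by 0.9 kcal/mol at most; a lower member can be named in the gas phase in 46 pairs: in the conductor-like model of toluene the same member is lower in 43, the other in none, and the call is too close in 3; the pairs counted for the class include this pair.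

If a further pair from the class is to be judged, the difference in the gas phase serves as the estimate in the conductor-like model of toluene, to within 0.9 kcal/mol eight times out of ten; the lower member stays the lower in 43 of 46 pairs that can be ranked; here the difference is no steadier than a single reaction energy, whose median shift is 0.3 kcal/mol against 0.5 kcal/mol; the 0.9 kcal/mol reflects how the differences scatter, not how accurate the continuum model is.

For this pair the rule is off by 1.1 kcal/mol, a miss outside the 0.9 kcal/mol that covers eight pairs in ten; the isopropyl member lies lower in the gas phase, while in the conductor-like model of toluene no lower member can be named.

How often such an estimate holds was counted on some computed cases of the class; for further cases it may hold less often.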